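The two starting molecules are `Br[C:1]#[N+:7][O-:3]` and `O=C1CCC[C:8](Cl)=[CH:4]1`. In the first, a linear chain of three atoms runs from C1 through N7 to O3; C1 carries the bromine, N7 the formal positive charge and O3 the formal negative charge. The second is a ring of six carbon atoms with a carbonyl group and one carbon-carbon double bond, C4-C8. C4 bears one hydrogen and sits next to the carbonyl carbon. C8 bears the chlorine and a methylene group of the ring, and it has no hydrogen.

The chain can add across the double bond in two orientations. On path 2 the new bonds are C1-C8 and O3-C4, which gives `O=C1CCC[C@@:8]2(Cl)[C:1](Br)=[N:7][O:3][C@@H:4]12`. On path 1 the new bonds are C1-C4 and O3-C8, which gives `O=C1CCC[C@@:8]2(Cl)[O:3][N:7]=[C:1](Br)[C@@H:4]12`. In either product a ring of five atoms is fused to the carbocycle, the triple bond C1-N7 drops to a double bond, and the alkene bond between C4 and C8 drops to a single bond. The fork is therefore a matter of which end of the chain meets which alkene carbon. At either transition state the reacting atoms form a ring of five atoms.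

From the structures alone, the forecaster mistook C1 for the nucleophilic end of the chain, which in a nitrile oxide is the oxygen. It reasoned that C8, the carbon beta to the carbonyl group, should be the electrophilic end of the alkene, and that the chlorine should add to this pull. With C1 taken as the nucleophilic end, that electronic argument would speak for path 2. Against it, the forecaster argued that a new carbon-carbon bond at C8 should be costly, since C8 has no hydrogen and already carries the chlorine and two ring bonds. The forecaster thought that the small oxygen O3 would tolerate such a partner better than C1 would. The forecaster expected that the chlorine on C8 would help to carry positive character there while a bond from C1 to the open carbon C4 develops. The forecaster judged that the cost of bonding C1 to C8 should outweigh the supposed electronic pull, and that path 1 would have the lower barrier.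

For the energies, the level is ωB97M-V/def2-TZVP//B3LYP-D3(BJ)/def2-SVP in the gas phase and the energies are given in electronic energy, unless something else is named; a barrier is counted from the separated molecules. On the order of the two barriers, the blind forecast that path 1 would have the lower barrier holds: the barrier in electronic energy above the separated molecules at ωB97M-V/def2-TZVP//B3LYP-D3(BJ)/def2-SVP in the gas phase on path 1, 12.0 kcal/mol, is lower than that on path 2, 16.6 kcal/mol. The blind forecast of 2.5 kcal/mol for the gap by which path 1 would lie below the other, both barriers taken in electronic energy above the separated molecules at ωB97M-V/def2-TZVP//B3LYP-D3(BJ)/def2-SVP in the gas phase, came out 2.1 kcal/mol too small.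

Each path can now be followed to its saddle point. For the bonding there, bond orders are Wiberg bond orders in the IAO basis, at B3LYP-D3(BJ)/def2-SVP. On path 2, C1-C8 stands at 33% of its change in bond order at the transition state of path 2, and O3-C4 stands at 24% of its change in bond order. On path 1, C1-C4 stands at 30% of its change in bond order at the transition state of path 1, and O3-C8 stands at 22% of its change in bond order. As for the place of the saddle points along the way, the transition state is early in both paths. Set side by side, the two paths are about the same in the mean share of their change in bond order that the two forming bonds have made and the synchronicity, all at the transition state.

The difference between the orientations appears in the energies. In the calculation, the barrier in electronic energy above the separated molecules at ωB97M-V/def2-TZVP//B3LYP-D3(BJ)/def2-SVP in the gas phase of path 2 lies 4.6 kcal/mol above that of path 1. On the product side, the reaction energy in electronic energy between the separate, relaxed molecules of the two sides at ωB97M-V/def2-TZVP//B3LYP-D3(BJ)/def2-SVP in the gas phase on path 1, -54.2 kcal/mol, is lower than that on path 2, -48.0 kcal/mol. With the energies taken from the method that supplied the geometries, the barrier in electronic energy above the separated molecules at B3LYP-D3(BJ)/def2-SVP in the gas phase on path 1, 7.3 kcal/mol, is lower than that on path 2, 11.4 kcal/mol. The computed verdict on the fork is that path 1 is favoured over path 2, of the paths computed.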